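Look at what sits on the reacting atoms in `C[N+:6](C)([C@H:9](C=O)[CH3:7])[O-:8]>>O=C[CH:9]=[CH2:7].C[N:6](C)[OH:8]`. The step drawn here, read from left to right, is a Cope elimination. What do you find on N6? Two methyl groups, O8 and C9, with the formal positive charge on N6 and the formal negative charge on O8. The reactant is an amine oxide. And on C9? It holds one hydrogen, an aldehyde group, the methyl carbon C7 and N6, and it is a stereocentre as drawn. C7 carries three hydrogens, H7 among them. Which bonds change? H7 passes from C7 to O8: H7-C7 breaks and H7-O8 forms. C9-N6 breaks, and C7-C9 rises to a double bond. What comes out? Two neutral molecules: `C=CC=O`, an unsaturated aldehyde, and `CN(C)O`, a hydroxylamine.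

Barriers are heights above the reactant at its lowest located minimum; the level is B3LYP-D3(BJ)/def2-SVP throughout, and the kind of energy is electronic; a solvent model enters by single points alone, on the geometries optimised in the gas phase. For this step the calculation gives a barrier of 16.7 kcal/mol in a conductor-like polarizable continuum model of acetonitrile and of 15.7 kcal/mol in the SMD (solvation model based on density) continuum model of acetonitrile; that makes a shift of -1.0 kcal/mol. In the class as counted, 64 steps, the median of the shifts is -1.2 kcal/mol, and -1.6 kcal/mol to -0.8 kcal/mol is the span of eight in ten; this step is one of the counted; it lies within that span. Turning to a further step of this class, the estimate of the barrier in the SMD model of acetonitrile is the value in the conductor-like model of acetonitrile less 1.2 kcal/mol; the margin that goes with the estimate is 0.4 kcal/mol, the span's greatest distance from the median; no error of a continuum model is in that margin, only the spread of the shift. This step's barrier by the rule is 16.7 kcal/mol less 1.2 kcal/mol, which is 15.5 kcal/mol, beside 15.7 kcal/mol computed in the SMD model of acetonitrile; the two lie 0.2 kcal/mol apart, inside the margin; had nothing been taken off, 1.0 kcal/mol would lie between the two. On the same geometries the more reliable ωB97M-V/def2-TZVP puts this step's gas-phase barrier 12.8 kcal/mol higher than B3LYP-D3(BJ)/def2-SVP does.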